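`O=[C:1]=[CH:3]Br.FC(F)(F)c1cccc([CH:5]=[O:4])c1>>O=[C:1]1[C@H:3](Br)[C@@H:5](c2cccc(C(F)(F)F)c2)[O:4]1`

`O=[C:1]=[CH:3]Br.COc1ccccc1[CH:5]=[O:4]>>COc1ccccc1[C@@H:5]1[C@@H:3](Br)[C:1](=O)[O:4]1`

As drawn, from left to right, either reaction is a [2+2] cycloaddition of a ketene with a carbonyl compound to a beta-lactone.

The single change between the two structures is the substituent on the aromatic ring at C5: the 3-(trifluoromethyl)phenyl member has a trifluoromethyl group there, and the 2-methoxyphenyl member has a methoxy group. In both members one partner is bromoketene, in which C3 bears a bromine atom and a hydrogen atom and is double-bonded to C1, the carbon that also carries the ketene oxygen. The other partner is an aromatic aldehyde, with C5 double-bonded to O4 and bearing a hydrogen atom and the ring. Two bonds form in each reaction, C3-C5 and C1-O4, and none breaks as drawn. C3-C1 drops to a single bond, and C5-O4 drops to a single bond. The ring is bonded directly to C5, an atom of the new C3-C5 bond. In the 3-(trifluoromethyl)phenyl member, one ring carbon lies between the carbon attached to C5 and the carbon bearing the trifluoromethyl group. In the 2-methoxyphenyl member, the methoxy group stands on the ring carbon next to the one attached to C5. Each product is a beta-lactone, a four-membered ring of three carbons and one oxygen. In that ring C1 keeps its exocyclic oxygen as a carbonyl group, C3 keeps the bromine atom, and C5 keeps the aromatic ring.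

The geometries come from B3LYP-D3(BJ)/def2-SVP for both kinds of energy, the harmonic frequencies from the same level; either member's barrier starts from the separated molecules; the numbers compared are barriers at B3LYP-D3(BJ)/def2-SVP in the gas phase; a gap is called only where it is larger than 1.0 kcal/mol; to get the zero-point-corrected energy, the harmonic vibrations' zero-point energy is added to the electronic energy. The barriers in electronic energy are 11.5 kcal/mol for the 3-(trifluoromethyl)phenyl member and 8.0 kcal/mol for the 2-methoxyphenyl member; the 2-methoxyphenyl member's is the lower by 3.5 kcal/mol. In the zero-point-corrected energy, the 3-(trifluoromethyl)phenyl member has a barrier of 12.9 kcal/mol and the 2-methoxyphenyl member one of 9.7 kcal/mol; the 2-methoxyphenyl member's is the lower by 3.2 kcal/mol. With the change of the kind of energy the 3-(trifluoromethyl)phenyl member's barrier moves by +1.4 kcal/mol and the 2-methoxyphenyl member's by +1.7 kcal/mol; the gap between the two, counted as the 2-methoxyphenyl member's barrier less the 3-(trifluoromethyl)phenyl member's, changes from -3.5 kcal/mol to -3.2 kcal/mol, by 0.3 kcal/mol. For the 461 pairs counted in this class, which 357 reactions make up, the median size of a barrier's move is 1.6 kcal/mol, that of a gap's move 0.1 kcal/mol; 0.3 kcal/mol or less is the move of eight gaps in ten; of the 338 pairs whose gap is called in electronic energy, the order in the zero-point-corrected energy is the same in 333, the reverse in none and too close to call in 5; this pair is one of those counted. If a further pair of this class is in question, the gap in electronic energy stands for the gap in the zero-point-corrected energy, give or take 0.3 kcal/mol in eight cases of ten; a barrier by itself moves by 1.6 kcal/mol in the median, at least twice as far as a gap (0.1 kcal/mol); the 0.3 kcal/mol comes from the spread of the gaps' moves and says nothing of the error of the harmonic treatment. For this pair the gap's move is 0.3 kcal/mol: within the 0.3 kcal/mol that covers eight cases of ten; the 2-methoxyphenyl member has the lower barrier in electronic energy and in the zero-point-corrected energy alike: the order holds.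

How often such an estimate holds was counted on some computed cases of the class; for further cases it may hold less often.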